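Start with what hangs on the reacting atoms in `c1cncc(C[C:2](=[O:3])[CH2:7][SiH3:6])c1>>c1cncc(C[C:2]([O:3][SiH3:6])=[CH2:7])c1`: a carbonyl carbon C2 with its oxygen O3, a methylene C7 next door, and on C7 a silyl group whose silicon is Si6. As drawn, from left to right, this step is a 1,3-shift of a silyl group from carbon to oxygen. The left side is a ketone. C2 is double-bonded to O3 and has two carbon neighbours: C7 and an unlabelled methylene that ties it to a ring. That ring is a pyridine, six atoms with one nitrogen, and the methylene is attached at a ring carbon one atom removed from the nitrogen. C7 carries two hydrogens and a single bond to Si6, and Si6 carries three hydrogens. The right side is a silyl enol ether, an isomer of the left side. O3 is bonded to both C2 and Si6, and C7 is a terminal methylene whose only heavy-atom partner is C2. New on the product side: Si6-O3. Gone: Si6-C7. Si6 passes from C7 to O3. C2-O3 drops to a single bond and C7-C2 rises to a double bond. One set of geometries, optimised at B3LYP-D3(BJ)/def2-SVP, serves both levels; by reaction energy is meant the difference between the reactant and the product, each at its lowest located minimum; electronic energies in the gas phase are used throughout. This step's reaction energy is -9.7 kcal/mol at M06-2X/def2-TZVP and -7.0 kcal/mol at ωB97M-V/def2-TZVP, a shift of +2.7 kcal/mol. Among the 203 steps counted for this class, the median shift is +2.9 kcal/mol and eight of ten fall between +2.5 kcal/mol and +3.4 kcal/mol; this step, one of those counted, lies inside that span. For a further step of this class, the estimate of the reaction energy at ωB97M-V/def2-TZVP is the value at M06-2X/def2-TZVP plus 2.9 kcal/mol, allowing 0.5 kcal/mol, as far as that span reaches from the median; the margin is on the shift between the two levels alone, not on how accurate either level is. Applied to this step, the rule turns -9.7 kcal/mol into -6.8 kcal/mol (plus 2.9 kcal/mol); the calculation at ωB97M-V/def2-TZVP has -7.0 kcal/mol, a gap of 0.2 kcal/mol, inside the margin.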